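Right, structures before anything else. The reaction as drawn is `c1cc([C:2]#[N+:8][S-:9])ccc1C1CC1.Cl[C:6]#[CH:5]>>Cl[c:6]1[s:9][n:8][c:2](-c2ccc(C3CC3)cc2)[cH:5]1`. I read the left partner from its reacting end. S9 is terminal and carries a formal minus charge. N8 is bonded to S9 and carries a formal plus charge. C2 is triple-bonded to N8 and carries a benzene ring. That ring holds a cyclopropyl group at the position opposite C2. Now the right partner. C6 carries a chlorine atom. C5 carries a hydrogen atom. C5 and C6 are joined by a triple bond. The step drawn here, read from left to right, is a 1,3-dipolar cycloaddition of a nitrile sulfide to an alkyne.

I write down the bonds. Two bonds form: C2-C5 and S9-C6. So C2 bonds to the hydrogen-bearing carbon, C5, and S9 bonds to the chlorine-bearing carbon, C6. The product holds a five-membered ring with one sulfur, one nitrogen and three carbons. The left partner brings three ring atoms: C2, N8 and S9. The right partner brings two: C5 and C6. I check the substituents on the right of the arrow. The chlorine stays on C6, the hydrogen stays on C5, and the benzene ring stays on C2. C2-N8 and C5-C6 are drawn as triple bonds on the left of the arrow and as ring bonds on the right. That settles the drawing, and I move on.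

Two conventions come before any number. Barriers are counted from the complex of the two partners; unless something else is named they are given in electronic energy, in the gas phase, at B3LYP-D3(BJ)/def2-SVP. Also, the bond orders are of Wiberg's kind, in the IAO basis.

The atoms I watch are C2 and C5, and S9 and C6. At 1% of the stretch of the path in which the bonds change the electronic energy at B3LYP-D3(BJ)/def2-SVP in the gas phase is 9.7 kcal/mol above the complex of the two partners, with C2-C5 at 2.60 Å (bond order 0.06), S9-C6 at 2.97 Å (0.07).

Where does the transition state lie? The transition state comes at 22% of the stretch of the path in which the bonds change. Judged by how far the bond changes have come, the transition state is early. Along the path the bonds change in one stage.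

How high is the top of the climb? The calculation gives a barrier in electronic energy above the complex of the two partners at B3LYP-D3(BJ)/def2-SVP in the gas phase that comes to 13.7 kcal/mol. Beside it I put a barrier in electronic energy above the complex of the two partners at ωB97M-V/def2-TZVP//B3LYP-D3(BJ)/def2-SVP in the gas phase that comes to 16.3 kcal/mol.

I go past the top and return to C2-C5 and S9-C6. At 51% of the stretch of the path in which the bonds change the electronic energy at B3LYP-D3(BJ)/def2-SVP in the gas phase is 3.0 kcal/mol below the complex of the two partners, with C2-C5 at 1.92 Å (bond order 0.71), S9-C6 at 2.48 Å (0.59). At 51% of that stretch the path is not yet at its end: the energy there lies 75.3 kcal/mol above the minimum at the product end of the path. In the calculation the path carries a reaction energy of -78.3 kcal/mol in electronic energy between the minima at the two ends of the path at B3LYP-D3(BJ)/def2-SVP in the gas phase.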